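The fluoro member: `F/[CH:5]=[CH:2]/[O:9][CH2:8][CH:7]=[CH2:3]>>F[C@H:5]([CH2:3][CH:7]=[CH2:8])[CH:2]=[O:9]`. The methylthio member: `CS/[CH:5]=[CH:2]/[O:9][CH2:8][CH:7]=[CH2:3]>>CS[C@H:5]([CH2:3][CH:7]=[CH2:8])[CH:2]=[O:9]`. One class holds both reactions shown: taken from left to right as drawn, either one is a Claisen-type [3,3]-sigmatropic rearrangement of an allyl vinyl or allyl aryl ether, sulfide or amine.

One group is swapped: the fluoro member has a fluorine atom on C5, and the methylthio member has a methylthio group there, attached through sulfur. On the left-hand side of each reaction stands an allyl vinyl ether, with O9 joining C2 of the vinyl part to C8 of the allyl part. On the right-hand side stands an aldehyde, its carbonyl carbon C2 attached to C5, and C5 also carries an allyl chain ending in a terminal alkene. The right-hand side has a new bond, C5-C3, and O9-C8 is lost. C2-O9 rises to a double bond, as does C8-C7. C5-C2 drops to a single bond, as does C7-C3. On both sides the swapped group sits directly on C5, an atom whose bonds change.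

Neither the level nor the medium changes: each number is a reaction energy at B3LYP-D3(BJ)/def2-SVP in the gas phase; a difference of 1.0 kcal/mol or less is too close to call; above that, the lower reaction energy is the more negative or less positive one; for both members the reaction energy is taken between the reactant and the product, each at its lowest located minimum, right-hand side less left-hand side; the four numbers rest on the structures optimised at B3LYP-D3(BJ)/def2-SVP, on which the harmonic frequencies are computed at the same level; free energy is meant at 298.15 K, with each molecule as an ideal gas at 1 atm. For the reaction energy in electronic energy the calculation returns -20.3 kcal/mol for the fluoro member and -18.3 kcal/mol for the methylthio member, so that the fluoro member lies 2.0 kcal/mol lower. In free energy, -21.3 kcal/mol is computed as the reaction energy of the fluoro member, -18.1 kcal/mol as that of the methylthio member, so that the fluoro member lies 3.2 kcal/mol lower. Run the methylthio member's reaction forwards and the fluoro member's backwards, on paper: the energy of that exchange is the methylthio member's reaction energy less the fluoro member's. The fluoro member's reaction energy shifts by -1.0 kcal/mol between electronic energy and free energy; the methylthio member's shifts by +0.2 kcal/mol; with its sign, the difference is +2.0 kcal/mol before and +3.2 kcal/mol after the change, 1.2 kcal/mol apart. In this class, where 1,477 pairs of 1,515 reactions are counted, the median shift of a reaction energy is 0.7 kcal/mol in size, the median change of a difference 0.6 kcal/mol; eight in ten differences change by 1.2 kcal/mol or less; of 1,083 pairs with a lower member in electronic energy, that member is still the lower in free energy in 939, the other one in none, and the call is too close in 144; this pair was itself counted. For a pair of the class that was not counted, the difference in electronic energy serves as the estimate in free energy, to within 1.2 kcal/mol eight times out of ten; of the 1,083 ranked pairs the ranking survives in 939; one reaction energy alone shifts by 0.7 kcal/mol in the median, more than the 0.6 kcal/mol of a difference but short of double; the accuracy of the harmonic treatment is not what these counts test. For this pair the rule is off by 1.2 kcal/mol, a miss within the 1.2 kcal/mol that covers eight pairs in ten; in electronic energy as in free energy, the lower reaction energy belongs to the fluoro member.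

How often such an estimate holds was counted on some computed cases of the class; for further cases it may hold less often.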